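The step `Fc1c(F)c(F)c(/[C:10]([CH:3]=[CH2:7])=[CH:9]/[CH:5]=[CH:4]\[CH3:1])c(F)c1F>>Fc1c(F)c(F)c([C:10](=[CH:3]/[CH3:7])/[CH:9]=[CH:5]\[CH:4]=[CH2:1])c(F)c1F` asks for one bond to be made, H1-C7, and one to be broken, H1-C1. As drawn, from left to right, this step is a [1,7]-sigmatropic hydrogen shift. Read along the drawn reactant, the carbon chain runs C1, C4, C5, C9, C10, C3, C7, with a methyl group at the C1 end, a methylene end at C7 and the pentafluorophenyl group on C10. H1 starts on the methyl carbon C1 and ends on C7, at the other end of the chain, where a new methyl group appears. Drawn on the product side, C1-C4, C5-C9 and C10-C3 each rise to a double bond, while C4-C5, C9-C10 and C3-C7 each drop to a single bond.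

The saddle point between these two structures and the minima on both sides were optimised at B3LYP-D3(BJ)/def2-SVP. Every other level in this discussion is a single point on those geometries. What remains open is a matter of numbers. How high is the barrier at the level where the saddle point was found, and what does each of the five other levels make of it? Does the reaction energy differ from level to level as well?

One convention comes before any energy: what follows is electronic energy at B3LYP-D3(BJ)/def2-SVP in the gas phase wherever nothing else is named, with each barrier counted from the reactant at its lowest located minimum.

For the change of basis set alone, set against B3LYP-D3(BJ)/def2-SVP, B3LYP-D3(BJ)/def2-TZVP//B3LYP-D3(BJ)/def2-SVP raises the barrier, counted from the reactant at its lowest located minimum, by 2.1 kcal/mol, both in electronic energy in the gas phase. For a change of functional on the basis set of the geometry's own level, set against B3LYP-D3(BJ)/def2-SVP, ωB97X-D/def2-SVP//B3LYP-D3(BJ)/def2-SVP raises the barrier, counted from the reactant at its lowest located minimum, by 2.1 kcal/mol, both in electronic energy in the gas phase. Three levels remain, each a change of functional and of basis set at once. Of these, set against B3LYP-D3(BJ)/def2-SVP, PBE0-D3(BJ)/def2-TZVP//B3LYP-D3(BJ)/def2-SVP moves the barrier, counted from the reactant at its lowest located minimum, by 0.0 kcal/mol, which counts as about the same, both in electronic energy in the gas phase. Turning to the next, set against B3LYP-D3(BJ)/def2-SVP, M06-2X/def2-TZVP//B3LYP-D3(BJ)/def2-SVP raises the barrier, counted from the reactant at its lowest located minimum, by 4.3 kcal/mol, both in electronic energy in the gas phase. And for the third, set against B3LYP-D3(BJ)/def2-SVP, ωB97M-V/def2-TZVP//B3LYP-D3(BJ)/def2-SVP raises the barrier, counted from the reactant at its lowest located minimum, by 5.9 kcal/mol, both in electronic energy in the gas phase.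

Now the barriers themselves, in the same sequence. The geometry's own level gives the step a 22.5 kcal/mol barrier in electronic energy above the reactant at its lowest located minimum at B3LYP-D3(BJ)/def2-SVP in the gas phase. With the basis set changed, the saddle point has a 24.6 kcal/mol barrier in electronic energy above the reactant at its lowest located minimum at B3LYP-D3(BJ)/def2-TZVP//B3LYP-D3(BJ)/def2-SVP in the gas phase. The change of functional alone leaves the step with a 24.6 kcal/mol barrier in electronic energy above the reactant at its lowest located minimum at ωB97X-D/def2-SVP//B3LYP-D3(BJ)/def2-SVP in the gas phase. Of the remaining three, the calculation assigns a 22.5 kcal/mol barrier in electronic energy above the reactant at its lowest located minimum at PBE0-D3(BJ)/def2-TZVP//B3LYP-D3(BJ)/def2-SVP in the gas phase. Next stands a 26.8 kcal/mol barrier in electronic energy above the reactant at its lowest located minimum at M06-2X/def2-TZVP//B3LYP-D3(BJ)/def2-SVP in the gas phase. The sequence closes with a 28.4 kcal/mol barrier in electronic energy above the reactant at its lowest located minimum at ωB97M-V/def2-TZVP//B3LYP-D3(BJ)/def2-SVP in the gas phase.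

The two ends of the step can be taken through the same sequence. The step carries a 2.3 kcal/mol reaction energy in electronic energy between the separate, relaxed molecules of the two sides at B3LYP-D3(BJ)/def2-SVP in the gas phase, and next a 2.2 kcal/mol reaction energy in electronic energy between the separate, relaxed molecules of the two sides at B3LYP-D3(BJ)/def2-TZVP//B3LYP-D3(BJ)/def2-SVP in the gas phase. The single points continue with a 1.0 kcal/mol reaction energy in electronic energy between the separate, relaxed molecules of the two sides at ωB97X-D/def2-SVP//B3LYP-D3(BJ)/def2-SVP in the gas phase, and with a 2.3 kcal/mol reaction energy in electronic energy between the separate, relaxed molecules of the two sides at PBE0-D3(BJ)/def2-TZVP//B3LYP-D3(BJ)/def2-SVP in the gas phase. The remaining two entries are a 0.9 kcal/mol reaction energy in electronic energy between the separate, relaxed molecules of the two sides at M06-2X/def2-TZVP//B3LYP-D3(BJ)/def2-SVP in the gas phase, and a 0.6 kcal/mol reaction energy in electronic energy between the separate, relaxed molecules of the two sides at ωB97M-V/def2-TZVP//B3LYP-D3(BJ)/def2-SVP in the gas phase.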